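Reading the groups off `CO[C:5]1=[C:1](OC)[C@@H:8](F)[C:9]1=O>>CO[C:5](/[C:1](OC)=[CH:8]/F)=[C:9]=O`: C5 and C1 each carry a methoxy group, C8 carries a fluorine and a hydrogen and is a stereocentre, and C9 carries the carbonyl oxygen. The step drawn here, read from left to right, is an electrocyclic ring opening of a cyclobutenone to a vinylketene. The reactant is a four-membered ring of C5, C1, C8 and C9, with the ring double bond between C5 and C1 and with C9 joined to both C8 and C5. Bond changes, for my notes: C9-C8 breaks, and the ring opens between the carbonyl carbon and the fluorine-bearing carbon. C5-C1 drops to a single bond. C1-C8 rises to a double bond, and C9-C5 rises to a double bond too. The product is an open chain. C9 now bears two double bonds, one to its oxygen and one to C5. C8 is now an alkene carbon bearing fluorine and hydrogen, drawn with the fluorine and C5 on opposite sides of the C1-C8 double bond. The geometries come from B3LYP-D3(BJ)/def2-SVP; the barriers, electronic energies in the gas phase, count from the minimum at the reactant end of the path. This step's barrier is 28.3 kcal/mol at B3LYP/def2-SVP and 27.2 kcal/mol at B3LYP-D3(BJ)/def2-SVP: it moves by -1.1 kcal/mol. Among the 96 steps of its class computed alike the median move is -0.6 kcal/mol; between -1.0 kcal/mol and -0.3 kcal/mol lie eight of ten: this step lies under the lower end of that span. Take the barrier at B3LYP/def2-SVP of a next step computed alike and add the median of its class; the barrier at B3LYP-D3(BJ)/def2-SVP should lie within 0.4 kcal/mol of that: of the steps counted, eight of ten or more bear that out. Taken as it is, this step's barrier at B3LYP/def2-SVP misses the one at B3LYP-D3(BJ)/def2-SVP by 1.1 kcal/mol; once the median is added the distance is 0.5 kcal/mol (the sum: 27.7 kcal/mol): outside the allowance. This step belongs to the 96 steps counted.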